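The bonds that form and break are the place to start: `NC[NH:12][C:11](=O)[CH:9](N)O>>N[CH2:9]O.NC[N:12]=[C:11]=O` is the first reaction, and `C#[C:6][CH2:1][CH:7](C)[C:8](C)=O>>C[CH:7]=[CH2:1].C#[C:6][C:8](C)=O` is the second reaction.

The first reaction starts from an amide, `NC[NH:12][C:11](=O)[CH:9](N)O`. Its nitrogen N12 carries H12 and an aminomethyl group, and its carbonyl carbon C11 is joined to C9, which bears an amino group, a hydroxyl group and a hydrogen of its own. Four bonds change here. C9-H12 forms and N12-H12 breaks, so H12 passes from the amide nitrogen to the carbon on the other side of the carbonyl group. C9-C11 breaks, which parts C9 from the carbonyl carbon. N12-C11 rises to a double bond. C9 keeps its amino and hydroxyl groups and now holds the former H12 as well, in `N[CH2:9]O`. N12 keeps its aminomethyl group and is doubly bonded to C11, which keeps its oxygen, in `NC[N:12]=[C:11]=O`. The chain of nitrogen, carbon and oxygen joined by two double bonds is an isocyanate group, which was absent at the start, and the amide group is gone.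

The second reaction starts from a ketone, `C#[C:6][CH2:1][CH:7](C)[C:8](C)=O`. C6 is the inner carbon of a terminal triple bond and is joined to the methylene carbon C1. C1 is joined to C7, which bears a methyl group and one hydrogen. C7 is joined in turn to the carbonyl carbon C8, which carries the oxygen and a second methyl group, and these make up an acetyl group. Four bonds change in the ketone too. C8-C6 forms and C7-C8 breaks, so the acetyl group passes from C7 to C6. C1-C6 breaks, which parts the methylene carbon from the triple bond. C7-C1 rises to a double bond. C7 and C1 now form the alkene `C[CH:7]=[CH2:1]`, with the methyl group still on C7. The triple bond now stands directly on the carbonyl carbon, in `C#[C:6][C:8](C)=O`. The new carbon-carbon double bond and the link between triple bond and carbonyl group were both absent at the start.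

Read next to each other, the two drawings share one scheme of change. In each reaction one atom moves from its neighbour to a new partner: a hydrogen in the first reaction, and in the second reaction a carbonyl carbon with its methyl group and oxygen. The atom it leaves ends in a double bond to the next atom along, and that next atom parts from the new partner. In each reaction one bond forms, two break and one rises to a double bond. At the transition state the reacting atoms form a ring of four atoms in both reactions. In the amide that ring runs through H12, N12, C11 and C9. In the ketone it runs through C8, C7, C1 and C6.

The two drawings differ in much besides. The first reaction carries nitrogen and oxygen at several places, in two amino groups, a hydroxyl group and the amide group, while the second reaction has one oxygen, at its carbonyl group, and a triple bond. Each bond that changes in the second reaction joins two carbon atoms, while the set in the first reaction includes bonds to hydrogen and to nitrogen. In the amide, hydrogens stand on both amino groups, the hydroxyl oxygen, the methylene of the aminomethyl group, N12 and C9. In the ketone they stand on the terminal alkyne carbon, C1, C7 and both methyl groups.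

Placed next to each other, one or more of the bonds that form or break in the first reaction end at a hydrogen atom, in the second reaction none does; both start from one molecule and end as more than one; the two are paired because their electronic barriers lie within 5.0 kcal/mol, their heavy atoms within three, they share no molecule and are not of one class. Each barrier is counted from the minimum at the reactant end of the path; all stand at ωB97M-V/def2-TZVP on geometries from B3LYP-D3(BJ)/def2-SVP in the gas phase. A frequency calculation at B3LYP-D3(BJ)/def2-SVP gives the zero-point and thermal terms; the temperature is 298.15 K.

The barrier of the first reaction, kind by kind, in kcal/mol: 92.8 (electronic energy), 87.2 (with zero-point energy), 87.4 (enthalpy), 86.5 (free energy, harmonic, 1 atm), 86.8 (free energy, low modes after Grimme, 1 M). From electronic energy to free energy, the second reaction's barrier in kcal/mol reads 92.0 (electronic energy), 89.1 (zero-point energy added), 89.0 (enthalpy), 89.7 (free energy, harmonic, 1 atm), 89.4 (free energy, low modes after Grimme, 1 M).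

A move of the standard state from 1 atm to 1 M changes neither free-energy barrier: one species goes in and one saddle point comes out in each reaction. What is left of the last step once the standard state is set aside, +0.3 in the first reaction and -0.3 kcal/mol in the second, is the low modes' treatment after Grimme.

In electronic energy the two barriers lie within 1.0 kcal/mol of each other; in free energy (low modes after Grimme, 1 M) the second reaction's is the higher by 2.6 kcal/mol. Zero-point energy changes the first reaction's barrier less the second's by -2.7, the step to enthalpy by +0.3, the step to free energy by -1.6 and the last step by +0.6 kcal/mol: -3.4 kcal/mol in all, from +0.8 kcal/mol in electronic energy to -2.6 kcal/mol in free energy (low modes after Grimme, 1 M); a plus raises the first reaction's barrier against the second's. The largest of the four parts is that of zero-point energy; among pairs of this kind (a hydrogen at the changing bonds in one reaction alone; both from one molecule to more than one) chosen as this one is, computed alike, in which one step leads at all, it is that step in 81 of every 100; what zero-point energy gives, the last step takes back in part. With zero-point energy the first reaction's barrier changes by -5.6 and the second reaction's by -2.9 kcal/mol: the lower step is the first reaction's.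

N12-H12 breaks at the amide nitrogen, the atom that links the aminomethyl group to the carbonyl carbon C11. The drawings show nine bonds to hydrogen at the start of the first reaction and ten at the start of the second. The first reaction has nine modes above 2,500 cm-1 in the reactant and eight at the saddle point; the second has ten and ten; in both the first count equals the number of bonds to hydrogen atoms; N12-H12, the one bond to hydrogen that breaks in the first reaction, stands beside one such mode that is missing at its saddle point; the second reaction has no bond to hydrogen that breaks and keeps every such mode. The modes above 2,500 cm-1 move the first reaction's barrier by -5.1 and the second's by +0.5 kcal/mol: the first reaction's part is the lower; all other modes together move the first's by -0.5 and the second's by -3.4 kcal/mol. As in 82 of 100 pairs of this kind, the reaction with a hydrogen among the atoms whose bonds form or break has the lower zero-point step; this share is counted over all pairs of the kind, and asks only which zero-point step is the lower. Stretches of bonds to hydrogen make up the modes above 2,500 cm-1; the first reaction's saddle point has one such stretch fewer than the reactant, that of the bond to hydrogen that breaks, and that stretch's zero-point energy comes off the barrier; of the gap of 5.6 kcal/mol that the modes above 2,500 cm-1 put between the two zero-point steps, all other modes together close 2.9 kcal/mol again.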